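In `CC[C@:5]1(c2cccc([N+](=O)[O-])c2)[CH2:9][C:3](=O)[O:4]1`, C5 carries two carbon substituents besides its ring bonds: an ethyl group and a phenyl ring whose nitro group stands meta to the ring carbon attached to C5. C5 is a stereocentre as drawn. The molecule is a beta-lactone, a cyclic ester whose ring has four atoms, one of them oxygen. The ring oxygen O4 joins C5 to the carbonyl carbon C3, which bears an exocyclic oxygen and no further substituent. C9, the remaining ring atom, is a methylene group between C5 and C3, with two hydrogens and nothing else on it. The aryl ring and the ethyl group are the only substituents on the ring carbons, and both stand on C5. In the reaction the ring opens at two bonds: C9-C3 breaks and C5-O4 breaks, and one molecule becomes two. C9-C5 rises to a double bond in the alkene `CC[C:5](c1cccc([N+](=O)[O-])c1)=[CH2:9]`, where C9 is a terminal methylene end and C5 has ceased to be a stereocentre. O4-C3 rises to a double bond, and C3 departs with O4 and its exocyclic oxygen as carbon dioxide, `O=[C:3]=[O:4]`.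

We have computed 33 reactions of this reaction's class ourselves and counted them into a card (a summary in numbers, counted over reactions of one class); as drawn, each of them is a loss of carbon dioxide from a beta-lactone ([2+2] cycloreversion to an alkene); all of them start from a 4,4-disubstituted, 3-substituted, 4-substituted or 3,3,4-trisubstituted beta-lactone. The level is ωB97M-V/def2-TZVP//B3LYP-D3(BJ)/def2-SVP in the gas phase, the energies are electronic, and a barrier counts from the minimum at the reactant end of the path. The card's barriers: median 41.7 kcal/mol; eight in ten from 34.9 kcal/mol to 47.1 kcal/mol. The card's test on itself: each member is left out in turn and given the median of the others; the mean absolute error is 3.9 kcal/mol, and 21% of the estimates lie within two kcal/mol. For this reaction the estimate, the median of the other members, is 41.7 kcal/mol. Computed for this reaction itself, the barrier is 38.9 kcal/mol. Among the card's barriers this one lies inside the span that holds eight of ten. The estimate stands 2.8 kcal/mol too high, which is smaller than the 3.9 kcal/mol that the card errs by on the mean. At the saddle point, the card has C9-C3 between 1.68 Å and 1.75 Å in eight of ten reactions and estimates 1.73 Å; calculated: 1.74 Å; the card has C5-O4 between 2.19 Å and 2.30 Å in eight of ten reactions and estimates 2.23 Å; calculated: 2.21 Å.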